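Look at the drawn structures first: `c1(-[c:8]2[n:9][n:7][c:5](C)[n:6][n:11]2)ccc(C(Nc2sc(cn2)Cc2cnccc2)=O)cc1.[CH:2](=[CH2:10])OC>>c1([C@:8]23[CH2:10][C@@H:2](OC)[C@@:5]([N:6]=[N:11]2)(C)[N:7]=[N:9]3)ccc(C(Nc2sc(Cc3cccnc3)cn2)=O)cc1`. The substrate carries a six-membered ring holding four nitrogen atoms. In that ring, C5 bears a methyl group and C8 bears the aryl group that runs on to the amide. In the methyl vinyl ether, C2 bears the methoxy group and C10 is the methylene end. Which bonds form? C8-C10 and C5-C2. In the product, N7 and N9 make one nitrogen bridge between C5 and C8, and N11 and N6 make the other.

The drawing shows a cycloaddition of an alkene to a tetrazine, as far as the bicycle that still holds nitrogen.

What would someone reading only these drawings say? The forecaster saw the structures, the bonds that change, the method and what was asked, and no number. The forecaster reasoned that donation from the methoxy group would make C10 the more nucleophilic alkene carbon. The forecaster expected C2 to build up partial oxocarbenium character and to sit further out. In the forecaster's view, C8 would be the more electrophilic ring carbon because of its aryl group and that group's electron-withdrawing amide. The forecaster thought that C5 would be the weaker target because of its weakly donating methyl group. Both effects were expected to widen the gap between the forming bonds. So the forecaster expected C8-C10 to be the shorter of the two at the saddle point and C5-C2 to be much longer.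

And the barrier? The forecaster reasoned that tetrazines were very reactive because their acceptor orbital sat low on the ring carbons and the ring distorted easily. The forecaster thought that the donor on the alkene and the aryl group would bring the barrier down further. The forecaster assumed that the methyl group and the lost conjugation of the aryl group would offset this a little.

Now you can open the calculation. A neural network potential named OrbMol v2 yielded both energies and geometries. The potential imitates ωB97M-V/def2-TZVPD. Energies and geometries both carry a correction from a small network taught on similar steps at the potential's target DFT level. Gas-phase electronic energy is meant, measured from the isolated molecules.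

How high is the climb? The step has a barrier that comes to 15.1 kcal/mol. The blind guess of 9.0 kcal/mol for the barrier came out 6.1 kcal/mol too low. The barrier is that of one initial conformer.

Now set the two sides of the equation against each other, and you have a -16.9 kcal/mol reaction energy between the separate, relaxed molecules of the two sides.

Next, the geometry of the saddle point. The charges and the Wiberg bond orders were taken from GFN2-xTB. What do the bonds of the ring look like there? Between the nitrogen atoms you read an N7-N9 bond order of 1.54 in the transition state and an N11-N6 bond order of 1.56. Around C8 the calculation finds an N9-C8 bond order of 1.19 and a C8-N11 bond order of 1.18. Around C5 you find a C5-N7 bond order of 1.25 and a C5-N6 bond order of 1.24. The alkene carbons come with a C10-C2 bond order of 1.44.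

And the charge? Between the partners, the substrate has taken up electron density at the saddle point and the methyl vinyl ether has given up electron density at the saddle point.

Now the two forming bonds. The optimised structure has a C8-C10 bond order of 0.40 in the transition structure and a C8-C10 distance of 2.00 Å at the saddle. The guess of 2.05 Å for C8-C10 lay 0.05 Å too long.

What about the other one? Here you read a C5-C2 bond order of 0.25 and a C5-C2 distance of 2.21 Å in the transition state. The forecast of 2.45 Å for C5-C2 came out 0.24 Å too long.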